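Which bonds have to be made and which broken in `C[C:2]#[N+:6][N-:8][CH:9]=[O:3]>>C[c:2]1[n:6][n:8][cH:9][o:3]1`? Compare the two sides atom by atom. C2-O3 forms, and that is the one new bond; no bond is drawn as breaking outright. Other bonds change their drawn order: C9-O3 drops to a single bond, N8-C9 rises to a double bond, and C2-N6 goes from triple to double. The methyl group stays on C2 on both sides. The product `Cc1nnco1` holds a five-membered ring.

As drawn, from left to right, this step is a ring closure of an N-acyl nitrile imine to a 1,3,4-oxadiazole.

A sceptic wants this step pinned down before believing any figure for it. What has to be known? How high does the saddle point stand above the open-chain reactant, in what kind of energy and counted from which zero? Does that height stay put when the method changes and the geometries do not? How much energy separates the two ends of the path? The terms of the count come first.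

What follows is electronic energy at ωB97M-V/def2-TZVP on geometries from B3LYP-D3(BJ)/def2-SVP in the gas phase wherever nothing else is named, with each barrier counted from the reactant at its lowest located minimum. The climb to the saddle point comes to a barrier of 4.7 kcal/mol in electronic energy above the reactant at its lowest located minimum at ωB97M-V/def2-TZVP//B3LYP-D3(BJ)/def2-SVP in the gas phase.

One figure from one method is still one figure. What do other levels make of the identical structures? With the saddle point and the minima on both sides kept as optimised at B3LYP-D3(BJ)/def2-SVP, the barrier in electronic energy above the reactant at its lowest located minimum in the gas phase comes to 7.0 kcal/mol at B3LYP-D3(BJ)/def2-SVP, 5.8 kcal/mol at B3LYP/6-31G(d), 7.8 kcal/mol at M06-2X/def2-TZVP, 6.5 kcal/mol at ωB97X-D/def2-TZVP and 4.7 kcal/mol at ωB97M-V/def2-TZVP.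

Each shift needs a reference, and the reference here is the level that supplied the geometries. Take the comparisons one at a time. Set against B3LYP-D3(BJ)/def2-SVP, B3LYP/6-31G(d)//B3LYP-D3(BJ)/def2-SVP lowers the barrier, counted from the reactant at its lowest located minimum, by 1.2 kcal/mol, both in electronic energy in the gas phase. Next, set against B3LYP-D3(BJ)/def2-SVP, M06-2X/def2-TZVP//B3LYP-D3(BJ)/def2-SVP moves the barrier, counted from the reactant at its lowest located minimum, by 0.8 kcal/mol, which counts as about the same, both in electronic energy in the gas phase. The third comparison runs on the same reference: set against B3LYP-D3(BJ)/def2-SVP, ωB97X-D/def2-TZVP//B3LYP-D3(BJ)/def2-SVP moves the barrier, counted from the reactant at its lowest located minimum, by 0.5 kcal/mol, which counts as about the same, both in electronic energy in the gas phase.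

That leaves the last question: where does the step lead? The step shows a reaction energy of -31.5 kcal/mol in electronic energy between the minima at the two ends of the path at B3LYP-D3(BJ)/def2-SVP in the gas phase. The path ends with a reaction energy of -40.3 kcal/mol in electronic energy between the minima at the two ends of the path at ωB97M-V/def2-TZVP//B3LYP-D3(BJ)/def2-SVP in the gas phase.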